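The forecaster's first look fell on one drawing: `FC(F)(F)[C@@H:1]([F:2])[CH2:7][SiH3:5]>>[F:2][SiH3:5].FC(F)(F)[CH:1]=[CH2:7]`. The forecaster thought at once of the high intrinsic cost that a tight cyclic transition state should carry.

The step drawn here, read from left to right, is a four-centre beta-elimination of a 2-substituted ethylsilane.

I read the drawing for myself before going on. C1 carries F2, one hydrogen and the trifluoromethyl group. C7 is a methylene end, joined to C1 and to Si5. Si5 carries three hydrogens. Two molecules stand on the right. Si5-F2 forms. Si5-C7 breaks. C1-F2 breaks. C7-C1 rises to a double bond. That is my inventory, and I commit to it.

Now I follow the forecast. The forecaster reasoned that silicon could expand its coordination and bind the incoming fluorine while Si5-C7 was still partly intact. It thought this help would keep the cost of the ring down. It also thought the trifluoromethyl group on C1 would impose a penalty. The forecaster judged that the ring, the silicon assistance and that penalty would balance out into one figure for the barrier. For the geometry, the forecaster pictured C1-F2 stretched well beyond its normal length and still unbroken. It pictured Si5-F2 as substantially formed and still long for a finished bond. The forecaster reasoned that the tight ring would keep the changes synchronous, and that the transition state should therefore be central.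

That is the whole forecast. I turn to the calculation and take one question at a time.

I need an energy now. Energies are given in electronic energy at ωB97M-V/def2-TZVP//B3LYP-D3(BJ)/def2-SVP in the gas phase, unless something else is named, and a barrier is counted from the reactant at its lowest located minimum.

The height of the saddle point comes next. On the geometries optimised at B3LYP-D3(BJ)/def2-SVP, the saddle point's and those of the minima on both sides, the barrier in electronic energy above the reactant at its lowest located minimum in the gas phase comes to 39.1 kcal/mol at B3LYP-D3(BJ)/def2-SVP, 36.3 kcal/mol at B3LYP-D3(BJ)/def2-TZVP, 43.5 kcal/mol at M06-2X/6-311+G(d,p), 40.4 kcal/mol at ωB97X-D/def2-TZVP and 37.6 kcal/mol at ωB97M-V/def2-TZVP. The blind forecast of 38.0 kcal/mol for the barrier in electronic energy above the reactant at its lowest located minimum at ωB97M-V/def2-TZVP//B3LYP-D3(BJ)/def2-SVP in the gas phase came out 0.4 kcal/mol too high, which counts as a hit.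

I check the medium next. Going from the gas phase to the SMD (solvation model based on density) continuum model of acetonitrile at B3LYP-D3(BJ)/def2-SVP, in electronic energy, lowers the barrier, counted from the reactant at its lowest located minimum, by 1.2 kcal/mol. Going from the gas phase to the SMD (solvation model based on density) continuum model of toluene at B3LYP-D3(BJ)/def2-SVP, in electronic energy, moves the barrier, counted from the reactant at its lowest located minimum, by 0.5 kcal/mol, which counts as about the same.

I also want the balance between the two sides. The calculation arrives at a reaction energy in electronic energy between the separate, relaxed molecules of the two sides at ωB97M-V/def2-TZVP//B3LYP-D3(BJ)/def2-SVP in the gas phase that comes to -13.7 kcal/mol.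

Now the saddle point itself. It has a single imaginary frequency of 543i cm-1. The path has a single stage.

I go through the distances bond by bond, starting on carbon. The reactant has C1-F2 measuring 1.38 Å at the reactant end of the path. The optimised saddle point has C1-F2 measuring 1.82 Å at the transition state. The forecast of 1.95 Å for C1-F2 came out 0.13 Å too long, which counts as a hit.

Next comes the new bond on silicon. The path ends with Si5-F2 measuring 1.63 Å at the product end of the path. The saddle point shows Si5-F2 measuring 1.88 Å at the transition state. The forecast of 1.90 Å for Si5-F2 came out 0.02 Å too long, which counts as a hit.

One distance remains. The computed path opens with Si5-C7 measuring 1.90 Å at the reactant end of the path and reaches Si5-C7 measuring 2.16 Å at the transition state.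

What moves in the imaginary mode? I take each bond in turn. C1-F2 makes up 58% of the stretching of the three forming and breaking bonds in the imaginary mode. Si5-C7 makes up 23% of the stretching of the three forming and breaking bonds in the imaginary mode. Si5-F2 makes up 19% of the stretching of the three forming and breaking bonds in the imaginary mode.

Distances alone leave me short, so I turn to electrons. The bond orders are of Wiberg's kind, in the IAO basis and the charges are IAO charges, at B3LYP-D3(BJ)/def2-SVP.

The saddle point carries Si5-F2 with a bond order of 0.37 at the transition state, C1-F2 with a bond order of 0.36 and Si5-C7 with a bond order of 0.49. The carbon-carbon bond stands at C7-C1 with a bond order of 1.37. The bond order of Si5-C7 at the transition state, 0.49, is larger than that of C1-F2, 0.36.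

Now the charges, each atom at both points. For the fluorine, the calculation has -0.31 e on F2 at the reactant end of the path and -0.46 e on F2 at the transition state. For the silicon, it has 0.63 e on Si5 at the reactant end of the path and 0.78 e on Si5 at the transition state. The carbon that held the fluorine shows 0.15 e on C1 at the reactant end of the path and 0.07 e on C1 at the transition state. The carbon that held the silicon shows -0.54 e on C7 at the reactant end of the path and -0.48 e on C7 at the transition state.

One question is left: where on the path does the saddle point stand? I take the bonds one at a time. Si5-F2 has made 51% of its change in bond order. Si5-C7 has made 46% of its change in bond order. C1-F2 has made 59% of its change in bond order. On average the three forming and breaking bonds stand at 52% of their change in bond order. The blind forecast that the transition state would be central holds: the transition state is central.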